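Which bonds change in the single-molecule step `O=[C:2]=[N:1]C[CH:6]=[CH2:7]>>O=[C:2]1[N:1]2C[CH:6]2[CH2:7]1`, and what barrier does it carry? A carbon-carbon bond forms, a carbon-nitrogen bond forms, a carbon-carbon double bond becomes a single bond and a carbon-nitrogen double bond becomes a single bond: this pattern the step shares with the other members of its class, steps that start from one molecule, all from a public data set, all recomputed alike. Of a structure only the changing bonds, and which of them have an atom in common, decide on membership; 9 non-hydrogen atoms is the largest member's size. The bonds to be made are C7-C2, between the alkene end and the isocyanate carbon, and C6-N1, between the inner alkene carbon and the nitrogen, while C6-C7 drops to a single bond and N1-C2 drops to a single bond. The reactant is allyl isocyanate, an open chain of six non-hydrogen atoms. Its oxygen is double-bonded to C2, and C2 is double-bonded to N1, which bears no hydrogen and carries a methylene carbon. That methylene carbon is attached to C6, which bears one hydrogen and is double-bonded to C7, and C7 bears two hydrogens. At the saddle point the reacting atoms form a ring of four atoms. The product is a fused bicycle: a new four-membered ring of N1, C2, C7 and C6 shares the C6-N1 bond with a new three-membered ring of N1, C6 and the methylene carbon. In it C2 is the carbonyl carbon of a lactam, N1 bears three carbons, and C7 is a ring methylene between C2 and C6. Gas phase, electronic energies, barriers from the minimum at the reactant end of the path; the geometries come from B3LYP-D3(BJ)/def2-SVP. The barrier of this step: 55.7 kcal/mol at M06-2X/def2-TZVP; 52.9 kcal/mol at ωB97M-V/def2-TZVP; the move, -2.8 kcal/mol. For that change the class's median is -1.3 kcal/mol over 91 steps computed alike; eight of ten lie between -2.8 kcal/mol and +0.5 kcal/mol; this step lies at the lower edge of that span. The class's median move, -1.3 kcal/mol, is smaller than the allowance, so it is the allowance that counts; for a next step of this class computed alike, add the class's median to its barrier at M06-2X/def2-TZVP and allow 1.8 kcal/mol either way for the barrier at ωB97M-V/def2-TZVP: the sum lay that near in eight of ten or more of the steps counted. This step's own two misses: 2.8 kcal/mol with nothing added, 1.5 kcal/mol with the median added (54.4 kcal/mol against 52.9 kcal/mol); the second is within the allowance. This step is itself among the 91 steps counted.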